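`C[C:7](=[O:3])[C@H:2](c1ccoc1)[SiH:9](C)C>>C/[C:7]([O:3][SiH:9](C)C)=[CH:2]/c1ccoc1`

`CC(=O)[CH:2]([C:7](C)=[O:3])[SiH:9](C)C>>CC(=O)/[CH:2]=[C:7](/C)[O:3][SiH:9](C)C`

Taken from left to right as drawn, the one reaction is a 1,3-shift of a silyl group from carbon to oxygen and so is the other.

Only one thing differs between the two structures: the group on C2, which is a 3-furyl ring in the 3-furyl member and an acetyl group in the acetyl member. Left-hand side, both members: a ketone with C7 as its carbonyl carbon, doubly bonded to O3 and singly bonded to C2. C2 carries one hydrogen, the varied group and a dimethylsilyl group attached through Si9. In the acetyl member, C2 therefore stands between two acetyl groups, identical as drawn; the one holding C7 and O3 is the one whose bonds change. Right-hand side, both members: a silyl enol ether. Si9-O3 is a new bond and Si9-C2 is gone. C2-C7 rises to a double bond, and C7-O3 drops to a single bond. The varied group sits directly on C2 on both sides, so it is on an atom whose bonds change: on the left, on the carbon bonded to Si9; on the right, on one end of the new double bond. The 3-furyl member joins C2 through a ring carbon, the acetyl member through the carbonyl carbon of its group.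

For both members the reaction energy is taken between the reactant and the product, each at its lowest located minimum, right-hand side less left-hand side; neither kind of energy has structures of its own: structures and harmonic frequencies are those of B3LYP-D3(BJ)/def2-SVP; the four reaction energies are computed at B3LYP-D3(BJ)/def2-SVP for the gas phase; reaction energies are ranked with their signs, the more negative being the lower, and not ranked at 1.0 kcal/mol or less apart; in the zero-point-corrected energy each molecule's electronic energy is raised by the zero-point energy of its harmonic vibrations.

In electronic energy the reaction energy of the 3-furyl member is -11.3 kcal/mol and that of the acetyl member -13.6 kcal/mol; the acetyl member's reaction energy is the lower of the two, by 2.3 kcal/mol.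

The 3-furyl member's reaction energy in the zero-point-corrected energy amounts to -11.1 kcal/mol, the acetyl member's to -13.3 kcal/mol; the difference comes to 2.2 kcal/mol, and the lower value belongs to the acetyl member.

The acetyl member's reaction energy less the 3-furyl member's equals the energy of an exchange on paper, in which the acetyl member's reaction runs forwards and the 3-furyl member's backwards.

The shifts from electronic energy to the zero-point-corrected energy are +0.2 kcal/mol (the 3-furyl member) and +0.3 kcal/mol (the acetyl member); the difference was -2.3 kcal/mol and becomes -2.2 kcal/mol: a change of 0.1 kcal/mol.

For this class the count runs over 196 pairs, which draw on 185 reactions: the median shift of a reaction energy is 0.2 kcal/mol in size, the median change of a difference 0.2 kcal/mol; eight in ten differences change by 0.4 kcal/mol or less; a lower member is named in electronic energy in 145 pairs; in the zero-point-corrected energy that member stays lower in 143, gives way in none, and the call is too close in 2; this pair is part of that count.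

Looking ahead to the next pair of this class, the difference in electronic energy serves as the estimate in the zero-point-corrected energy, to within 0.4 kcal/mol eight times out of ten; of the 145 ranked pairs the ranking survives in 143; single reaction energies are shifted no more than differences in this class: 0.2 kcal/mol against 0.2 kcal/mol in the median; what is measured is the change of the kind of energy, not the error of the harmonic treatment.

Held against that rule, this pair's difference changes by 0.1 kcal/mol, within the rule's 0.4 kcal/mol; the acetyl member stays the lower member, in electronic energy and in the zero-point-corrected energy.

How often such an estimate holds was counted on some computed cases of the class; for further cases it may hold less often.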